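`N#C[C:3]#[C:5]C#N.C[S:4][OH:8]`

Let us start at the board and read the two molecules slowly. On one side we have two carbons, C3 and C5, joined by a triple bond, and each of them carries a cyano group. On the other side stands a sulfur, S4, which bears a methyl group and the oxygen O8, and O8 bears the hydrogen H8. The step as drawn is `N#C[C:3]#[C:5]C#N.C[S:4][OH:8]>>C[S@@:4](/[C:5](C#N)=[CH:3]/C#N)=[O:8]`.

Reading across, we find C5 carrying S4 beside its cyano group, and C3 carrying the former H8 beside its own cyano group. S4 keeps its methyl group and O8, and O8 has lost H8. So C3-H8 forms, C5-S4 forms, and O8-H8 breaks. In the drawing, S4-O8 rises to a double bond, and C3-C5 drops to a double bond. Two of the three bonds that form or break, C3-H8 and O8-H8, share the atom H8.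

The step drawn here, read from left to right, is a syn addition of a sulfenic acid to an alkyne over five centres, giving the vinyl sulfoxide.

The setting, unless another is named: electronic energy, B3LYP-D3(BJ)/def2-SVP, the gas phase, with a barrier measured from the complex of the two partners. By bond order is meant the Wiberg bond order in the IAO basis, by charge the IAO charge.

Now we walk from the reactant end toward the product end. Where on the path does the transition state lie? The transition state is reached at 51% of the stretch of the path in which the bonds change. We look at C3-H8, C5-S4 and O8-H8 there: once 51% of the stretch of the path in which the bonds change lies behind, the electronic energy at B3LYP-D3(BJ)/def2-SVP in the gas phase has come to 7.9 kcal/mol above the complex of the two partners; C3-H8 measures 1.67 Å (bond order 0.19), C5-S4 measures 2.28 Å (0.42), O8-H8 measures 1.05 Å (0.67). The climb comes out as a 7.9 kcal/mol barrier at B3LYP-D3(BJ)/def2-SVP in the gas phase, in electronic energy, above the complex of the two partners. Beside it stands an 8.2 kcal/mol barrier at ωB97M-V/def2-TZVP//B3LYP-D3(BJ)/def2-SVP in the gas phase, in electronic energy, above the complex of the two partners.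

How far have the three bonds come at that point? The three forming and breaking bonds have made 32% of their change in bond order at the transition state, on average: by that measure (under 40% early, over 60% late) it is early; where it lies on the way, in per cent of the stretch, is another measure. And which of the two new bonds has come further? At the transition state, C5-S4 is further along than C3-H8. Where does the bond to be broken stand against these two? C5-S4 is further along than O8-H8 at the transition state, and O8-H8 and C3-H8 are about equally far along at the transition state.

We come back to the shared atom H8. Do the bonds change together or one after the other? Along the path O8-H8 and C3-H8 change together. For each bond we can also mark its midpoint: O8-H8 reaches half of its change at 61% of the stretch of the path in which the bonds change, C3-H8 reaches half of its change at 62% of that stretch, and C5-S4 reaches half of its change at 50% of that stretch. The path runs in one stage.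

Now to C3-H8, C5-S4 and O8-H8 once more: once 97% of the stretch of the path in which the bonds change lies behind, the electronic energy at B3LYP-D3(BJ)/def2-SVP in the gas phase has come to 13.5 kcal/mol below the complex of the two partners; C3-H8 measures 1.11 Å (bond order 0.82), C5-S4 measures 1.90 Å (0.77), O8-H8 measures 1.87 Å (0.07). At 97% of that stretch the path is not yet at its end: the energy there lies 6.5 kcal/mol above the minimum at the product end of the path. For the step as a whole, the calculation gives a reaction energy of -20.0 kcal/mol at B3LYP-D3(BJ)/def2-SVP in the gas phase, in electronic energy, between the minima at the two ends of the path. A basis as small as def2-SVP describes oxidised sulfur poorly. On the same geometries the more reliable ωB97M-V/def2-TZVP gives this step a reaction energy of -32.1 kcal/mol.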